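A: The forecaster thought at once of a cyclic reshuffle with a saturated carbon on the move. We start from `C=[C:3]=[N:2][CH:9]1[CH2:7][C:5]1(N)[CH2:1]C` and end at `C=[C:3](/[N:2]=[CH:9]\[C:5](N)=[CH2:7])[CH2:1]C`.

B: Read me the drawn changes.

A: C1 is the methylene carbon of the ethyl group and sits on C5, the ring carbon that also bears the amino group. C1-C5 breaks. C1-C3 forms, C3 being the middle carbon of the cumulated unit on N2. In the three-membered ring C9-C7 breaks. C5-C7 rises to a double bond, and so does C9-N2. C3-N2 drops to a single bond.

B: What did the forecaster make of the cost?

A: The forecaster reasoned that an alkyl carbon should migrate poorly through a cyclic arrangement. It reasoned that three things would ease the passage. The opening of the small ring was expected to help. The amino group was expected to support positive character on C5 as C1 leaves. C3 was expected to accept the incoming carbon readily. The forecaster judged that the conjugated product would make the step a release of energy, and it guessed a barrier from weighing these points against the awkward shift.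

B: And the geometry?

A: The forecaster argued that an energy-releasing single process should not have a late saddle point, and it guessed a central one. C1-C5 was expected to be clearly stretched with the amino group's help. C9-C7 was thought to be weak from the start, and the forecaster expected it to be stretched as well.

B: Then the optimised saddle point. How are the reacting atoms arranged?

A: They form a ring of six atoms. For the migrating carbon's old bond, the reactant has C1-C5 at 1.52 Å at the reactant end of the path, and the saddle point has C1-C5 at 2.14 Å at the transition state.

B: The forecast of 2.15 Å for C1-C5 was 0.01 Å too long, which counts as a hit. And the new bond?

A: The structure shows C1-C3 at 1.92 Å.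

B: Now the ring bond.

A: It starts with C9-C7 at 1.51 Å at the reactant end of the path and the saddle point carries C9-C7 at 1.61 Å at the transition state. On this distance, the forecast of 2.05 Å for C9-C7 was 0.44 Å too long.

B: How far have the bonds come, in bond order?

A: A word on definitions: the charges are IAO charges and the bond orders are of Wiberg's kind, in the IAO basis, at B3LYP-D3(BJ)/def2-SVP. By that count C1-C5 has covered 61% of the way to its product bond order at the transition state, and C1-C3 has covered 54% of the way to its product bond order. For the ring bond, C9-C7 has covered 15% of the way to its product bond order.

B: The sequence on the way?

A: Along the path C9-C7 lags behind C1-C5, and along the path C9-C7 lags behind C1-C3. Also, the path has a single stage.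

B: The average?

A: The three forming and breaking bonds have made 43% of their change in bond order on average at the transition state. As to where the saddle point lies, the blind forecast that the transition state would be central holds: this is a central transition state.

B: The energies, then. What is the convention?

A: Here barriers are counted from the minimum at the reactant end of the path; unless something else is named they are given in electronic energy, in the gas phase, at ωB97M-V/def2-TZVP//B3LYP-D3(BJ)/def2-SVP. The step ends with a reaction energy in electronic energy between the minima at the two ends of the path at ωB97M-V/def2-TZVP//B3LYP-D3(BJ)/def2-SVP in the gas phase that comes to -12.5 kcal/mol.

B: How high is the climb?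

A: The calculation finds a barrier in electronic energy above the minimum at the reactant end of the path at ωB97M-V/def2-TZVP//B3LYP-D3(BJ)/def2-SVP in the gas phase that comes to 80.2 kcal/mol.

B: The blind forecast of 38.0 kcal/mol for the barrier in electronic energy above the minimum at the reactant end of the path at ωB97M-V/def2-TZVP//B3LYP-D3(BJ)/def2-SVP in the gas phase was 42.2 kcal/mol too low.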